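Let us look at a fork today. You start from one molecule, `C/[CH:3]=[CH:4]/[CH2:9][O:8]/[CH:6]=[CH:5]/F`, and you can carry it through the same rearrangement in two ways. The labelled reaction of one way is `C/[CH:3]=[CH:4]/[CH2:9][O:8]/[CH:6]=[CH:5]/F>>C[C@H:3]([CH:4]=[CH2:9])[C@H:5](F)[CH:6]=[O:8]`. What does the other way change? The same bonds exactly. The two ways differ in the shape of the transition state, and they go by those names: the chair path and the boat path. They also differ in what they deliver. The chair path gives `[CH2:9]=[CH:4][C@@H:3](C)[C@H:5](F)[CH:6]=[O:8]`, the boat path gives `[CH2:9]=[CH:4][C@@H:3](C)[C@@H:5](F)[CH:6]=[O:8]`; compare the two and you see that the carbon bearing fluorine, C5, has the opposite configuration, while the carbon bearing the methyl group, C3, keeps the same one.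

Read the bonds off the drawing with me. C5 and C3 are the two ends of the chain of reacting atoms, and C5-C3 forms. In the middle of that chain, O8-C9 breaks. Around them the double bonds shift: C6-O8 rises to a double bond and gives the aldehyde, C9-C4 rises to a double bond and gives the terminal vinyl group. C5-C6 drops to a single bond. C4-C3 drops to a single bond as well. How many atoms take part? Six, and at the transition state of either path they form a ring of six atoms.

So what is open? Which shape has which barrier, and how wide is the gap? Which of the two bonds, the forming one or the breaking one, has come further at each saddle point? Do the two products differ in energy?

Begin with the bonds, and with one convention: bond orders are Wiberg bond orders in the IAO basis, at B3LYP-D3(BJ)/def2-SVP. On the chair path, O8-C9 has covered 56% of the way to its product bond order at the chair transition state, and at the chair transition state, C5-C3 is less advanced than O8-C9. Now turn to the boat path, where O8-C9 has covered 63% of the way to its product bond order at the boat transition state, and O8-C9 is further along than C5-C3 at the boat transition state. Where along the way does each saddle point lie? By the computed bond orders, the transition state is central in both paths.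

Now you need energies, and a convention for them too: barriers are counted from the reactant at its lowest located minimum; unless something else is named they are given in electronic energy, in the gas phase, at ωB97M-V/def2-TZVP//B3LYP-D3(BJ)/def2-SVP. How high is each barrier? According to the calculation, going from the chair path to the boat path raises the barrier in electronic energy above the reactant at its lowest located minimum at ωB97M-V/def2-TZVP//B3LYP-D3(BJ)/def2-SVP in the gas phase by 4.9 kcal/mol, from 28.4 kcal/mol to 33.3 kcal/mol. The verdict comes with it: the chair path is favoured over the boat path, of the paths computed.

What sets the two transition states apart? Take first what they share: the two paths are about the same in the mean share of their change in bond order that the two forming and breaking bonds have made and the share of its change in bond order that C5-C3 has made, all at the transition state. Then the breaking bond, side by side: the share of its change in bond order that O8-C9 has made at the chair transition state, 56%, is smaller than that at the boat transition state, 63%. How evenly do the six bonds change? Here the synchronicity at the chair transition state, 0.68, is larger than that at the boat transition state, 0.57.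

Do the products tell the two paths apart? For the two diastereomers, the reaction energy in electronic energy between the separate, relaxed molecules of the two sides at ωB97M-V/def2-TZVP//B3LYP-D3(BJ)/def2-SVP in the gas phase on the chair path, -20.7 kcal/mol, and that on the boat path, -21.0 kcal/mol, are about the same.

One last question: what does the gap look like at the level of the geometries themselves? There, the barrier in electronic energy above the reactant at its lowest located minimum at B3LYP-D3(BJ)/def2-SVP in the gas phase on the chair path, 22.8 kcal/mol, is lower than that on the boat path, 26.3 kcal/mol.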